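`C/[CH:3]=[N+:1](/C)[O-:8].[CH:6]#[CH:9]>>C[C@@H:3]1[N:1](C)[O:8][CH:9]=[CH:6]1`

`C/[N+:1]([O-:8])=[CH:3]/c1ccc(Cl)cc1.[CH:6]#[CH:9]>>C[N:1]1[O:8][CH:9]=[CH:6][C@@H:3]1c1ccc(Cl)cc1`

Taken from left to right as drawn, each of the two reactions is a 1,3-dipolar cycloaddition of a nitrone to an alkyne.

In both the methyl member and the 4-chlorophenyl member, a methyl group stands on N1, N1 carries the formal positive charge and O8 the formal negative charge of the nitrone, and C3 is double-bonded to N1. The other molecule on the left-hand side is in each case ethyne, with C6 and C9 joined by a triple bond. The right-hand side of each reaction is one molecule, a five-membered ring running through N1, O8, C9, C6 and C3, with both formal charges gone. Two bonds are new there: C3-C6 forms between the nitrone carbon and one ethyne carbon, and O8-C9 forms between the nitrone oxygen and the other. C3-N1 drops to a single bond, and C6-C9 drops to a double bond. No pair of bonded atoms is parted. The two members differ in one group, the one on C3: a methyl group in the methyl member, a 4-chlorophenyl group in the 4-chlorophenyl member. On the left-hand side this group sits directly on C3, an atom of the double bond to N1; on the right-hand side it sits directly on C3 as a ring atom, which also holds the new bond to C6.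

The four reaction energies are electronic energies, computed for the gas phase; one definition serves both members: right-hand side less left-hand side, taken between the separate, relaxed molecules of the two sides; lower means more negative or less positive, and a lower member is named only where the two differ by more than 1.0 kcal/mol; reactants and products keep the structures optimised at B3LYP-D3(BJ)/def2-SVP, at whichever level their energy is computed. The methyl member has a reaction energy of -44.7 kcal/mol at B3LYP/def2-SVP, the 4-chlorophenyl member one of -39.5 kcal/mol; the two differ by 5.2 kcal/mol, with the methyl member the lower. Taken at B3LYP-D3(BJ)/def2-SVP, the reaction energy is -49.4 kcal/mol in the methyl member's case and -44.7 kcal/mol in the 4-chlorophenyl member's: the methyl member is lower in reaction energy by 4.7 kcal/mol. The difference, the 4-chlorophenyl member's reaction energy less the methyl member's, is what a formal exchange would cost or give: the 4-chlorophenyl member's reaction forwards together with the methyl member's backwards. As the level changes, the methyl member's reaction energy shifts by -4.7 kcal/mol, the 4-chlorophenyl member's by -5.2 kcal/mol: the difference goes from +5.2 kcal/mol to +4.7 kcal/mol, a change of 0.5 kcal/mol. For this class the count runs over 482 pairs, which draw on 461 reactions: this change of level shifts a reaction energy by 6.6 kcal/mol and the difference within a pair by 0.6 kcal/mol, median sizes; in eight pairs out of ten the difference changes by at most 1.2 kcal/mol; a lower member is named at B3LYP/def2-SVP in 345 pairs; at B3LYP-D3(BJ)/def2-SVP that member stays lower in 291, gives way in 1, and the call is too close in 53; this pair was itself counted for the class. In the case of one more pair from this class, the difference at B3LYP/def2-SVP serves as the estimate at B3LYP-D3(BJ)/def2-SVP, to within 1.2 kcal/mol eight times out of ten; of the 345 ranked pairs the ranking survives in 291; a difference changes by 0.6 kcal/mol in the median, a reaction energy on its own shifts by 6.6 kcal/mol: at least twice as much; the 1.2 kcal/mol reflects how the differences scatter, not how accurate either level is. This pair's own difference changes by 0.5 kcal/mol between the two settings, within the rule's 1.2 kcal/mol; the methyl member stays the lower member, at B3LYP/def2-SVP and at B3LYP-D3(BJ)/def2-SVP.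

How often such an estimate holds was counted on some computed cases of the class; for further cases it may hold less often.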